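I start with what is drawn. One molecule is `[CH:1]#[N+:4][CH2-:5]`: C1 bears one hydrogen and is triply bonded to the positive N4, and C5 is a methylene end with the negative charge. The other is `CC[C:6]#[C:9]C`: C6 carries an ethyl group, C9 carries a methyl group. The product is `CC[C:6]1=[C:9](C)[CH:1]=[N:4][CH2:5]1`. C1-C9 forms. C5-C6 forms. The product holds a five-membered ring.

What would one expect from the structures alone? The forecaster reasoned that the charged three-atom partner is very reactive and rich in energy. It reasoned that an alkyne bearing only alkyl groups is a poor acceptor, and it thought that the two alkyl groups should push the barrier up a little. On balance it expected an easy climb. For the reaction energy, the forecaster argued that two strong single bonds are made at the cost of one weak alkyne bond. It thought that using up the charge-separated partner should add driving force. A strong release of energy was expected.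

Now I need an energy, and I fix the convention: barriers are counted from the separated molecules; unless something else is named they are given in electronic energy, in the gas phase, at ωB97M-V/def2-TZVP//B3LYP-D3(BJ)/def2-SVP. For this saddle point I get a barrier in electronic energy above the separated molecules at ωB97M-V/def2-TZVP//B3LYP-D3(BJ)/def2-SVP in the gas phase that comes to 12.4 kcal/mol. On the barrier, the blind forecast of 8.0 kcal/mol for the barrier in electronic energy above the separated molecules at ωB97M-V/def2-TZVP//B3LYP-D3(BJ)/def2-SVP in the gas phase came out 4.4 kcal/mol too low. The far side of the step lies at a reaction energy in electronic energy between the separate, relaxed molecules of the two sides at ωB97M-V/def2-TZVP//B3LYP-D3(BJ)/def2-SVP in the gas phase that comes to -92.7 kcal/mol. The blind forecast of -70.0 kcal/mol for the reaction energy in electronic energy between the separate, relaxed molecules of the two sides at ωB97M-V/def2-TZVP//B3LYP-D3(BJ)/def2-SVP in the gas phase came out 22.7 kcal/mol too high.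

Same saddle point, other kinds of energy. I go one at a time. Zero-point energy comes in: going from electronic energy to electronic energy with zero-point energy at B3LYP-D3(BJ)/def2-SVP in the gas phase raises the barrier, counted from the separated molecules, by 1.3 kcal/mol. Next the thermal terms: going from electronic energy to enthalpy at B3LYP-D3(BJ)/def2-SVP in the gas phase moves the barrier, counted from the separated molecules, by 0.6 kcal/mol, which counts as about the same. Then the step that counts for a meeting of two molecules: going from electronic energy to free energy (harmonic, 1 atm) at B3LYP-D3(BJ)/def2-SVP in the gas phase raises the barrier, counted from the separated molecules, by 13.8 kcal/mol. At the level of my convention the calculation has a barrier in free energy (harmonic, 1 atm) above the separated molecules at ωB97M-V/def2-TZVP//B3LYP-D3(BJ)/def2-SVP in the gas phase that comes to 26.2 kcal/mol.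

The soft vibrations need a word. In the treatment after Grimme, each vibration's entropy is placed between that of a harmonic oscillator and that of a free rotor, closer to the rotor the softer the vibration, while zero-point energy and enthalpy stay harmonic. With it I find a barrier in free energy (low modes after Grimme, 1 atm) above the separated molecules at ωB97M-V/def2-TZVP//B3LYP-D3(BJ)/def2-SVP in the gas phase that comes to 25.8 kcal/mol.

Now I keep the geometries and change the level. Side by side, the barrier in electronic energy above the separated molecules in the gas phase, always with the saddle point and the minima on both sides as optimised at B3LYP-D3(BJ)/def2-SVP, comes to 10.0 kcal/mol at B3LYP-D3(BJ)/def2-SVP, 12.4 kcal/mol at ωB97X-D/def2-SVP, 14.0 kcal/mol at ωB97X-D/def2-TZVP and 12.4 kcal/mol at ωB97M-V/def2-TZVP. Against the geometry's own level, in electronic energy in the gas phase, the change from B3LYP-D3(BJ)/def2-SVP to ωB97X-D/def2-SVP//B3LYP-D3(BJ)/def2-SVP raises the barrier, counted from the separated molecules, by 2.4 kcal/mol. With the other basis, in electronic energy in the gas phase, the change from B3LYP-D3(BJ)/def2-SVP to ωB97X-D/def2-TZVP//B3LYP-D3(BJ)/def2-SVP raises the barrier, counted from the separated molecules, by 4.0 kcal/mol.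

I return to my own level and change the standard state, which leaves a barrier in free energy (low modes after Grimme, 1 M) above the separated molecules at ωB97M-V/def2-TZVP//B3LYP-D3(BJ)/def2-SVP in the gas phase that comes to 23.9 kcal/mol.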